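`C[C:6]([CH:7]=[CH2:9])=[CH2:2].N#C[C:4]#[CH:5]>>C[C:6]1=[CH:7][CH2:9][CH:5]=[C:4](C#N)[CH2:2]1`

`CC(=O)O[C:6]([CH:7]=[CH2:9])=[CH2:2].N#C[C:4]#[CH:5]>>CC(=O)O[C:6]1=[CH:7][CH2:9][CH:5]=[C:4](C#N)[CH2:2]1`

Each of the two reactions drawn here, read from left to right, is a Diels-Alder reaction with an alkyne as the dienophile.

One change separates the two drawings: C6 carries a methyl group in the methyl member and an acetoxy group, bound through its ester oxygen, in the acetoxy member. Everything else is drawn the same. Each diene is a four-carbon chain running C2, C6, C7, C9, with double bonds C6-C2 and C9-C7, and the group on C6 is its one branch. Both members share one alkyne partner: a triple bond C5-C4, with a hydrogen on C5 and a cyano group on C4.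

Two bonds form, C9-C5 and C2-C4, each joining a diene end to an alkyne carbon. Nothing breaks outright as drawn. C7-C6 rises to a double bond, while C9-C7 and C6-C2 each drop to a single bond. C5-C4 is a double bond in the product.

Note for later: the changed group stands on C6, which takes part in neither new bond. C6 is directly bonded to C2, one of the carbons that forms a new bond.

Each product is a six-membered carbon ring with double bonds at C7-C6 and C5-C4 and methylene carbons at C2 and C9. The cyano group stays on C4, the changed group on C6, and C2 lies between those two ring carbons.

Both media use one set of geometries, optimised in the gas phase; the barriers are given in electronic energy, all of them at B3LYP-D3(BJ)/def2-SVP; the zero of both barriers is the separated molecules; gaps of 1.0 kcal/mol or less are left uncalled.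

In the gas phase one finds a barrier of 13.8 kcal/mol for the methyl member and of 13.7 kcal/mol for the acetoxy member: 0.1 kcal/mol apart, and so too close to call.

In a conductor-like polarizable continuum model of acetonitrile the calculation gives 13.1 kcal/mol for the methyl member and 11.9 kcal/mol for the acetoxy member: the acetoxy member has the lower barrier, by 1.2 kcal/mol.

Between the gas phase and the conductor-like model of acetonitrile the two barriers move by -0.7 kcal/mol (the methyl member) and -1.8 kcal/mol (the acetoxy member): the gap (the acetoxy member's barrier less the methyl member's) goes from -0.1 kcal/mol to -1.2 kcal/mol and so moves by 1.1 kcal/mol.

For the 195 pairs counted in this class, which 214 reactions make up, a single barrier moves by a median of 0.7 kcal/mol, the gap of a pair by a median of 0.5 kcal/mol, signs left aside; eight of ten gaps stay within 0.9 kcal/mol; of the 122 pairs with a called gap in the gas phase the order is the same in the conductor-like model of acetonitrile for 108, the other way round for none and too close to call for 14; this pair is among those counted.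

As for a further pair of this class, the estimate of the gap in the conductor-like model of acetonitrile is the gap in the gas phase, to within 0.9 kcal/mol in eight cases of ten; a barrier by itself moves by 0.7 kcal/mol in the median, more than a gap (0.5 kcal/mol) but less than twice as far; how true the continuum model is lies outside these numbers.

Worked on this pair: a move of 1.1 kcal/mol, beyond the allowance of 0.9 kcal/mol; too close to call in the gas phase, the pair's order is called in the conductor-like model of acetonitrile: the acetoxy member has the lower barrier.

How often such an estimate holds was counted on some computed cases of the class; for further cases it may hold less often.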